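The diene is `N#C[C:4]1=[CH:8]C[CH:3]=[CH:5]1`, a five-membered ring with two double bonds, C8-C4 and C5-C3, and a methylene carbon between C8 and C3. The cyano group sits on C4, an inner carbon of the diene, and C8 is the end of the diene right next to it. The other end, C3, is joined to C5, which carries one hydrogen. The partner is `C[C:9](C1CC1)=[S:7]`: C9 bears a methyl group and a cyclopropyl group and is double-bonded to S7.

Which atom of the partner goes to which end of the diene? One connection is drawn in `N#C[C:4]1=[CH:8]C[CH:3]=[CH:5]1.C[C:9](C1CC1)=[S:7]>>C[C@:9]1(C2CC2)[C@H:8]2C[C@H:3]([CH:5]=[C:4]2C#N)[S:7]1`. There C8-C9 and C3-S7 form, placing sulfur on the diene end away from the cyano group. The other connection is drawn in `N#C[C:4]1=[CH:8]C[CH:3]=[CH:5]1.C[C:9](C1CC1)=[S:7]>>C[C@:9]1(C2CC2)[C@H:3]2C[C@H:8]([C:4](C#N)=[CH:5]2)[S:7]1`. There C3-C9 and C8-S7 form, placing sulfur on C8, beside the cyano-bearing C4. In either connection C9-S7 drops to a single bond, C8-C4 and C5-C3 drop to single bonds, and C4-C5 rises to a double bond. At the transition state the reacting atoms form a ring of six atoms.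

Does the connection alone name a path? Each connection comes as exo and as endo, with cyclopropyl as the reference group, and that makes four paths from the same starting structures. The exo sulfur opposite inner substituent path leads to `C[C@@]1(C2CC2)S[C@H]2C=C(C#N)[C@@H]1C2`, the exo sulfur near inner substituent path to `C[C@@]1(C2CC2)S[C@@H]2C[C@H]1C=C2C#N`, the endo sulfur near inner substituent path to `C[C@]1(C2CC2)S[C@@H]2C[C@H]1C=C2C#N` and the endo sulfur opposite inner substituent path to `C[C@@]1(C2CC2)S[C@@H]2C=C(C#N)[C@H]1C2`. Two things stay open: how far the new bonds have come at each transition state, and what barrier each path has.

How far have the forming bonds come? Here by bond order is meant the Wiberg bond order in the IAO basis, by charge the IAO charge, at B3LYP-D3(BJ)/def2-SVP. In the calculation, the transition state is early in all four paths. On average the two forming bonds stand at 38% of their change in bond order at the transition state of the exo sulfur opposite inner substituent path, and the same structure has a synchronicity of 0.94 at the transition state of the exo sulfur opposite inner substituent path. On average the two forming bonds stand at 38% of their change in bond order at the transition state of the exo sulfur near inner substituent path, with a synchronicity of 0.94 at the transition state of the exo sulfur near inner substituent path. On average the two forming bonds stand at 38% of their change in bond order at the transition state of the endo sulfur near inner substituent path, with a synchronicity of 0.94 at the transition state of the endo sulfur near inner substituent path. On average the two forming bonds stand at 37% of their change in bond order at the transition state of the endo sulfur opposite inner substituent path, with a synchronicity of 0.93 at the transition state of the endo sulfur opposite inner substituent path.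

Now the height of each path, counted from one common zero. The setting, unless another is named: electronic energy, ωB97M-V/def2-TZVP//B3LYP-D3(BJ)/def2-SVP, the gas phase, with a barrier measured from the separated molecules. In rising order of the barrier in electronic energy above the separated molecules at ωB97M-V/def2-TZVP//B3LYP-D3(BJ)/def2-SVP in the gas phase: the endo sulfur opposite inner substituent path, 11.2 kcal/mol, and the endo sulfur near inner substituent path, 11.4 kcal/mol, and the exo sulfur opposite inner substituent path, 11.5 kcal/mol, and the exo sulfur near inner substituent path, 11.7 kcal/mol, about the same. Across the series the four paths show a range of 0.5 kcal/mol between the lowest and the highest value of the barrier in electronic energy above the separated molecules at ωB97M-V/def2-TZVP//B3LYP-D3(BJ)/def2-SVP in the gas phase in the series.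

How far apart do the two endo paths stand? The barrier in electronic energy above the separated molecules at ωB97M-V/def2-TZVP//B3LYP-D3(BJ)/def2-SVP in the gas phase of the endo sulfur opposite inner substituent path and that of the endo sulfur near inner substituent path lie 0.2 kcal/mol apart, which counts as about the same. Can one of the pair be named? The endo sulfur opposite inner substituent path and the endo sulfur near inner substituent path lie too close to name a winner.

And the two sulfur-opposite paths, exo against endo? The barrier in electronic energy above the separated molecules at ωB97M-V/def2-TZVP//B3LYP-D3(BJ)/def2-SVP in the gas phase of the endo sulfur opposite inner substituent path and that of the exo sulfur opposite inner substituent path lie 0.3 kcal/mol apart, which counts as about the same. The pair with opposite connection and opposite shape remains. The barrier in electronic energy above the separated molecules at ωB97M-V/def2-TZVP//B3LYP-D3(BJ)/def2-SVP in the gas phase of the exo sulfur near inner substituent path and that of the endo sulfur opposite inner substituent path lie 0.5 kcal/mol apart, which counts as about the same.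

How does charge lie on the two diene ends at the transition states? The optimised structures place -0.10 e on C8 at the transition state of the exo sulfur opposite inner substituent path and -0.09 e on C3. Beside these stand -0.12 e on C3 at the transition state of the exo sulfur near inner substituent path and -0.08 e on C8. Then come -0.13 e on C3 at the transition state of the endo sulfur near inner substituent path and -0.08 e on C8. The remaining pair is -0.11 e on C8 at the transition state of the endo sulfur opposite inner substituent path and -0.09 e on C3.

One question remains: where do the four product sides lie against the separate starting molecules? The calculation has a reaction energy of -26.1 kcal/mol in electronic energy between the separate, relaxed molecules of the two sides at ωB97M-V/def2-TZVP//B3LYP-D3(BJ)/def2-SVP in the gas phase on the exo sulfur opposite inner substituent path. Beside it stands a reaction energy of -25.1 kcal/mol in electronic energy between the separate, relaxed molecules of the two sides at ωB97M-V/def2-TZVP//B3LYP-D3(BJ)/def2-SVP in the gas phase on the exo sulfur near inner substituent path. Then comes a reaction energy of -25.7 kcal/mol in electronic energy between the separate, relaxed molecules of the two sides at ωB97M-V/def2-TZVP//B3LYP-D3(BJ)/def2-SVP in the gas phase on the endo sulfur near inner substituent path. The fourth entry is a reaction energy of -26.8 kcal/mol in electronic energy between the separate, relaxed molecules of the two sides at ωB97M-V/def2-TZVP//B3LYP-D3(BJ)/def2-SVP in the gas phase on the endo sulfur opposite inner substituent path.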